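In `CC(C)C[C:7]1=[CH:8][CH2:6]C[CH2:5]1>>CC(C)C[C:7]1=[CH:5]C[CH:6]=[CH:8]1.[H][H]` you have one bond to make, H6-H5, and two to break, H6-C6 and C5-H5. As drawn, from left to right, this step is a loss of dihydrogen from a five-membered ring (a 1,4-elimination across the ring). What is the starting molecule? It is `CC(C)C[C:7]1=[CH:8][CH2:6]C[CH2:5]1`, a cyclopentene with an isobutyl group on one alkene carbon. Walk round its five-membered ring and you meet C7, C8, C6, an unlabelled methylene carbon and C5, and C5 closes back onto C7. C7 is the ring carbon with the isobutyl group, and it bears no hydrogen. The double bond joins it to C8, which bears one hydrogen. C6 and C5 are both methylene carbons, and each is bonded to the unlabelled methylene carbon.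

Which hydrogens are lost? H6 is one of the two on C6, and H5 is one of the two on C5. Each of these carbons keeps its other hydrogen. Where do they stand relative to the double bond? C6 is attached to C8 and C5 is attached to C7, so C6, C8, C7 and C5 form an unbroken chain of four carbons with the double bond in its middle, and H6 and H5 are attached at the two ends of that chain. No bond of the isobutyl group changes, and the bonds of the unlabelled methylene carbon stay as drawn.

What becomes of the carbon skeleton? C8-C7 drops to a single bond. C6-C8 rises to a double bond, and C7-C5 rises to a double bond. What comes out? The new H6-H5 bond gives `[H][H]`, the hydrogen molecule, and the ring becomes `CC(C)C[C:7]1=[CH:5]C[CH:6]=[CH:8]1`, a cyclopentadiene whose two double bonds are linked through C8-C7, with one hydrogen each on C5, C6 and C8.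

Counted from the reactant at its lowest located minimum; in this class one molecule passes through the saddle point; all at B3LYP-D3(BJ)/def2-SVP, geometries and harmonic frequencies too, as an ideal gas at 298.15 K and 1 atm. A Gibbs free energy of activation adds to the electronic barrier the changes in zero-point energy, thermal enthalpy and, times minus the temperature, entropy. This reaction's barrier: 61.2 kcal/mol in electronic energy, 56.2 kcal/mol in free energy; the correction is -5.0 kcal/mol. 159 reactions counted for the class: a median correction of -4.1 kcal/mol, four in five between -4.8 kcal/mol and -3.7 kcal/mol; here it lies under that range. What to try on a further reaction of the class: take off 4.1 kcal/mol, allow a margin of 0.7 kcal/mol; at least four cases in five stayed inside that. For this reaction the median correction gives 57.1 kcal/mol, the computed barrier 56.2 kcal/mol: a gap of 0.9 kcal/mol, outside the margin.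

How often such an estimate holds was counted on some computed cases of the class; for further cases it may hold less often.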